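A: Look at `C[N:4]1[C:9](=[O:8])[C:7](=O)[C:5](Cl)=[C:6]1c1ccccc1F` as drawn. N4 carries a methyl group and sits between C9 and C6. C9 and C7 are neighbouring carbonyl carbons, with O8 on C9. C5 bears a chlorine atom, and C6 bears a fluorinated phenyl ring. The ring has five atoms.

B: And the step itself?

A: Drawn in full, it is `C[N:4]1[C:9](=[O:8])[C:7](=O)[C:5](Cl)=[C:6]1c1ccccc1F>>C/[N:4]=[C:6](\c1ccccc1F)[C:5](Cl)=[C:7]=O.[C-:9]#[O+:8]`. As drawn, from left to right, this step is a loss of carbon monoxide from a pyrrole-2,3-dione to an imidoylketene.

B: Which bonds change?

A: N4-C9 breaks and C9-C7 breaks, so C9 leaves the ring with O8. N4-C6 rises to a double bond, C7-C5 rises to a double bond, C9-O8 rises to a triple bond, and C5-C6 drops to a single bond.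

B: What would one expect from the structures alone?

A: The forecaster reasoned that the triple bond of the leaving fragment would be the engine of the step. It thought that relief of two carbonyl dipoles held side by side would help. It reasoned that an amide-type bond and a carbon-carbon single bond would be lost against only a cumulated ketene and that triple bond. It concluded that the electronic balance would end mildly uphill. The forecaster pictured both bonds breaking in one concerted move with little charge build-up. It reasoned that the ring would have to flatten and twist to let C9 depart, though it was mistaken about the flattening, as the ring is already essentially planar. From these two points the forecaster inferred its figure for the barrier.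

B: How high is the saddle point?

A: For the convention, the level is ωB97M-V/def2-TZVP//B3LYP-D3(BJ)/def2-SVP in the gas phase and the energies are given in electronic energy, unless something else is named; a barrier is counted from the reactant at its lowest located minimum. The calculation finds a barrier of 47.4 kcal/mol in electronic energy above the reactant at its lowest located minimum at ωB97M-V/def2-TZVP//B3LYP-D3(BJ)/def2-SVP in the gas phase. The blind forecast of 33.0 kcal/mol for the barrier in electronic energy above the reactant at its lowest located minimum at ωB97M-V/def2-TZVP//B3LYP-D3(BJ)/def2-SVP in the gas phase came out 14.4 kcal/mol too low.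

B: What happens with zero-point energy included?

A: That kind of energy has a barrier of 43.8 kcal/mol in electronic energy with zero-point energy above the reactant at its lowest located minimum at ωB97M-V/def2-TZVP//B3LYP-D3(BJ)/def2-SVP in the gas phase. Next comes a barrier of 44.6 kcal/mol in enthalpy above the reactant at its lowest located minimum at ωB97M-V/def2-TZVP//B3LYP-D3(BJ)/def2-SVP in the gas phase.

B: And the free energy?

A: The free energy of activation is the difference in free energy between the transition state and the reactant, at a chosen temperature and standard state. The harmonic treatment yields a barrier of 42.4 kcal/mol in free energy (harmonic, 1 atm) above the reactant at its lowest located minimum at ωB97M-V/def2-TZVP//B3LYP-D3(BJ)/def2-SVP in the gas phase. The treatment of low modes after Grimme yields a barrier of 42.9 kcal/mol in free energy (low modes after Grimme, 1 atm) above the reactant at its lowest located minimum at ωB97M-V/def2-TZVP//B3LYP-D3(BJ)/def2-SVP in the gas phase.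

B: And the other standard state?

A: There the harmonic treatment has a barrier of 42.4 kcal/mol in free energy (harmonic, 1 M) above the reactant at its lowest located minimum at ωB97M-V/def2-TZVP//B3LYP-D3(BJ)/def2-SVP in the gas phase. The Grimme treatment has a barrier of 42.9 kcal/mol in free energy (low modes after Grimme, 1 M) above the reactant at its lowest located minimum at ωB97M-V/def2-TZVP//B3LYP-D3(BJ)/def2-SVP in the gas phase.

B: What do other levels give on the same structures?

A: Keeping the structures of the saddle point and of the minima on both sides as B3LYP-D3(BJ)/def2-SVP gave them, the barrier in electronic energy above the reactant at its lowest located minimum in the gas phase is 50.2 kcal/mol at B3LYP-D3(BJ)/def2-SVP, 48.2 kcal/mol at B3LYP-D3(BJ)/6-31G(d), 50.3 kcal/mol at M06-2X/6-31G(d) and 47.4 kcal/mol at ωB97M-V/def2-TZVP.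

B: And each shift from the level of the geometries?

A: Set against B3LYP-D3(BJ)/def2-SVP, B3LYP-D3(BJ)/6-31G(d)//B3LYP-D3(BJ)/def2-SVP lowers the barrier, counted from the reactant at its lowest located minimum, by 2.0 kcal/mol, both in electronic energy in the gas phase. Set against B3LYP-D3(BJ)/def2-SVP, M06-2X/6-31G(d)//B3LYP-D3(BJ)/def2-SVP moves the barrier, counted from the reactant at its lowest located minimum, by 0.1 kcal/mol, which counts as about the same, both in electronic energy in the gas phase.

B: Where does the step lead?

A: The path ends with a 33.8 kcal/mol reaction energy in electronic energy between the minima at the two ends of the path at ωB97M-V/def2-TZVP//B3LYP-D3(BJ)/def2-SVP in the gas phase. The same two minima have a 42.6 kcal/mol reaction energy in electronic energy between the minima at the two ends of the path at B3LYP-D3(BJ)/def2-SVP in the gas phase. The products show a 36.0 kcal/mol reaction energy in electronic energy between the separate, relaxed molecules of the two sides at ωB97M-V/def2-TZVP//B3LYP-D3(BJ)/def2-SVP in the gas phase. The blind forecast of 7.0 kcal/mol for the reaction energy in electronic energy between the separate, relaxed molecules of the two sides at ωB97M-V/def2-TZVP//B3LYP-D3(BJ)/def2-SVP in the gas phase came out 29.0 kcal/mol too low.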